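`F[C:7]F.N#CC[C:5]1=[CH:3]CCCC1`

Two fluorine atoms sit on C7 of `F[C:7]F`, and C7 carries no other group. The ring alkene `N#CC[C:5]1=[CH:3]CCCC1` has its double bond between C5 and C3. C5 bears the cyanomethyl group and is also tied to a ring methylene, while C3 bears one hydrogen and is tied to a ring methylene on its other side. The two alkene carbons thus differ in what they carry, and the cyano group stands one carbon away from C5. The step as drawn is `F[C:7]F.N#CC[C:5]1=[CH:3]CCCC1>>N#CC[C@:5]12CCCC[C@H:3]1[C:7]2(F)F`. The step drawn here, read from left to right, is an addition of a singlet carbene to an alkene (cyclopropanation). Two bonds form, C7-C5 and C7-C3, and C5-C3 drops to a single bond. The product carries a three-membered ring fused to the six-membered ring, and the two fluorine atoms stay on the one carbon that belongs to the three-membered ring alone.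

How high is the barrier of this step? Does one number describe it, or do several correct numbers belong to the same saddle point? How far apart do they lie once the kind of energy changes? For the values that follow, here the level is ωB97M-V/def2-TZVP//B3LYP-D3(BJ)/def2-SVP in the gas phase, energies are told in electronic energy and a barrier is measured from the separated molecules, save where something else is named. The calculation finds a 7.0 kcal/mol barrier above the separated molecules, in electronic energy at ωB97M-V/def2-TZVP//B3LYP-D3(BJ)/def2-SVP in the gas phase. The first correction to that bare value gives an 8.4 kcal/mol barrier above the separated molecules, in electronic energy with zero-point energy at ωB97M-V/def2-TZVP//B3LYP-D3(BJ)/def2-SVP in the gas phase. Next in the series comes a 7.7 kcal/mol barrier above the separated molecules, in enthalpy at ωB97M-V/def2-TZVP//B3LYP-D3(BJ)/def2-SVP in the gas phase. The series then continues with a 20.5 kcal/mol barrier above the separated molecules, in free energy (harmonic, 1 atm) at ωB97M-V/def2-TZVP//B3LYP-D3(BJ)/def2-SVP in the gas phase. The treatment of low modes after Grimme gives each vibration an entropy between that of a harmonic oscillator and that of a free rotor, the closer to the rotor the softer the vibration, and it leaves zero-point energy and enthalpy harmonic. With this treatment the same saddle point has a 20.8 kcal/mol barrier above the separated molecules, in free energy (low modes after Grimme, 1 atm) at ωB97M-V/def2-TZVP//B3LYP-D3(BJ)/def2-SVP in the gas phase. The standard state is the final choice, and it brings two further values, an 18.6 kcal/mol barrier above the separated molecules, in free energy (harmonic, 1 M) at ωB97M-V/def2-TZVP//B3LYP-D3(BJ)/def2-SVP in the gas phase and an 18.9 kcal/mol barrier above the separated molecules, in free energy (low modes after Grimme, 1 M) at ωB97M-V/def2-TZVP//B3LYP-D3(BJ)/def2-SVP in the gas phase.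

The step has a reaction energy that comes to -47.4 kcal/mol between the minima at the two ends of the path, in electronic energy at B3LYP-D3(BJ)/def2-SVP in the gas phase. The same path has a reaction energy that comes to -44.5 kcal/mol between the minima at the two ends of the path, in electronic energy at ωB97M-V/def2-TZVP//B3LYP-D3(BJ)/def2-SVP in the gas phase.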